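`C=C[N:5]=[N+:3]=[N-:7].C[C:4]1=[C:6](C)C(=O)OC1=O>>C=C[N:5]1[N:3]=[N:7][C@:6]2(C)C(=O)OC(=O)[C@:4]12C`

`C[N:5]=[N+:3]=[N-:7].C[C:4]1=[C:6](C)C(=O)OC1=O>>C[N:5]1[N:3]=[N:7][C@:6]2(C)C(=O)OC(=O)[C@:4]12C`

Each of the two reactions drawn here, read from left to right, is a 1,3-dipolar cycloaddition of an azide to an alkene.

One group is all that separates the two drawings: the vinyl member has a vinyl group on N5, the methyl member a methyl group. The azides are vinyl azide and methyl azide, each a chain of three nitrogens, N5, N3 and N7, with N3 in the middle and N7 at the free end. The alkene partner in both is dimethylmaleic anhydride, a ring of five atoms closed through one oxygen, with two carbonyl carbons and the double-bonded carbons C4 and C6, each of which bears a methyl group. In both members two bonds form, N5-C4 and N7-C6. C4-C6 drops to a single bond, and N5-N3 drops to a single bond as well. No bond is drawn as breaking. The changed group sits directly on N5, an atom that gains a bond. In the vinyl member, the carbon-carbon double bond of the vinyl group is still there in the product. Each product is a triazoline: a new ring of five atoms runs N5, N3, N7, C6, C4. It is fused to the anhydride ring, the two rings sharing C4 and C6, and each of these carbons keeps its methyl group.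

All barriers here are electronic energies from one level, B3LYP-D3(BJ)/def2-SVP; the geometries come from the gas phase for both media; which barrier is the lower is said only for gaps over 1.0 kcal/mol; the zero of both barriers is the separated molecules.

The vinyl member's barrier stands at 14.0 kcal/mol and the methyl member's at 11.9 kcal/mol in the gas phase, a gap of 2.1 kcal/mol with the methyl member as the lower.

The vinyl member comes to a barrier of 14.5 kcal/mol in a conductor-like polarizable continuum model of toluene, the methyl member to one of 12.8 kcal/mol; the methyl member's is the lower by 1.7 kcal/mol.

The vinyl member's barrier moves by +0.5 kcal/mol from the gas phase to the conductor-like model of toluene, the methyl member's by +0.9 kcal/mol; the methyl member's barrier less the vinyl member's makes a gap of -2.1 kcal/mol before the change and of -1.7 kcal/mol after, a move of 0.4 kcal/mol.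

For the 490 pairs counted in this class, which 505 reactions make up, the sizes of the moves have these medians: 0.8 kcal/mol for a barrier, 0.3 kcal/mol for a gap; for eight of ten gaps the move is 0.6 kcal/mol or less; of the 278 pairs whose gap is called in the gas phase, the order is kept in the conductor-like model of toluene by 253, turned round by none and too close to call for 25; this pair is one of those counted.

As for a further pair of this class, the gap in the gas phase carries over to the conductor-like model of toluene as it is, within 0.6 kcal/mol in eight cases of ten; a barrier by itself moves by 0.8 kcal/mol in the median, at least twice as far as a gap (0.3 kcal/mol); none of these numbers says how accurate the continuum model is.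

For this pair the gap's move is 0.4 kcal/mol: within the 0.6 kcal/mol of eight in ten; the methyl member has the lower barrier in the gas phase and in the conductor-like model of toluene alike: the order holds.

How often such an estimate holds was counted on some computed cases of the class; for further cases it may hold less often.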